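`C[Se:8]c1ccco1.Clc1ccc([C:4](=[O:1])[O:7][OH:2])cc1`

The question is how high the barrier of this step is, and how that figure depends on the kind of energy and the level of theory. Se8 carries a methyl group and a furan ring, and the ring carbon bound to Se8 sits next to the ring oxygen. O2 is the outer oxygen of the peroxy group: it bears H2 and is bonded to O7. O7 sits on the carbonyl carbon C4, which also carries the double-bonded O1 and a para-chlorophenyl ring. As drawn, the step reads `C[Se:8]c1ccco1.Clc1ccc([C:4](=[O:1])[O:7][OH:2])cc1>>C[Se@@:8](c1ccco1)=[O:2].Clc1ccc([C:4]([OH:1])=[O:7])cc1`. The step drawn here, read from left to right, is an oxidation of a selenide to the selenoxide by a peracid. Se8-O2 and H2-O1 form, while O2-H2 and O2-O7 break. In the acid, C4-O1 drops to a single bond and O7-C4 rises to a double bond.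

From these structures the forecaster reasoned that the large and soft selenium atom would be a strong nucleophile toward the electrophilic oxygen O2. The forecaster expected the furyl ring to reduce the availability of the selenium lone pairs only slightly. The para-chlorophenyl group was thought to lower the barrier a bit. The forecaster concluded that the barrier should be low. The forecaster expected a strongly exothermic step because a weak oxygen-oxygen bond would be traded for a strong selenium-oxygen double bond and the bonds of the acid.

For what follows, energies are given in electronic energy at ωB97M-V/def2-TZVP//B3LYP-D3(BJ)/def2-SVP in the gas phase, unless something else is named, and a barrier is counted from the complex of the two partners. The calculation finds a barrier in electronic energy above the complex of the two partners at ωB97M-V/def2-TZVP//B3LYP-D3(BJ)/def2-SVP in the gas phase that comes to 21.5 kcal/mol. The blind forecast of 12.0 kcal/mol for the barrier in electronic energy above the complex of the two partners at ωB97M-V/def2-TZVP//B3LYP-D3(BJ)/def2-SVP in the gas phase came out 9.5 kcal/mol too low.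

That figure is a bare electronic one, and the same saddle point takes other values in other kinds of energy. The first step along this ladder brings a barrier in electronic energy with zero-point energy above the complex of the two partners at ωB97M-V/def2-TZVP//B3LYP-D3(BJ)/def2-SVP in the gas phase that comes to 20.5 kcal/mol. Next comes a barrier in enthalpy above the complex of the two partners at ωB97M-V/def2-TZVP//B3LYP-D3(BJ)/def2-SVP in the gas phase that comes to 20.0 kcal/mol. The free energy of activation is the difference in free energy between the saddle point and the starting minimum, the quantity that enters a rate expression. The harmonic treatment gives a barrier in free energy (harmonic, 1 atm) above the complex of the two partners at ωB97M-V/def2-TZVP//B3LYP-D3(BJ)/def2-SVP in the gas phase that comes to 20.9 kcal/mol. Another treatment of the low modes gives a barrier in free energy (low modes after Grimme, 1 atm) above the complex of the two partners at ωB97M-V/def2-TZVP//B3LYP-D3(BJ)/def2-SVP in the gas phase that comes to 20.8 kcal/mol. A change of standard state gives a barrier in free energy (harmonic, 1 M) above the complex of the two partners at ωB97M-V/def2-TZVP//B3LYP-D3(BJ)/def2-SVP in the gas phase that comes to 20.9 kcal/mol and a barrier in free energy (low modes after Grimme, 1 M) above the complex of the two partners at ωB97M-V/def2-TZVP//B3LYP-D3(BJ)/def2-SVP in the gas phase that comes to 20.8 kcal/mol.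

The geometries now stay fixed while the level of theory changes. On the geometries optimised at B3LYP-D3(BJ)/def2-SVP, the saddle point's and those of the minima on both sides, the barrier in electronic energy above the complex of the two partners in the gas phase comes to 13.9 kcal/mol at B3LYP-D3(BJ)/def2-SVP, 8.4 kcal/mol at B3LYP/6-31G(d), 25.4 kcal/mol at M06-2X/6-31G(d), 23.5 kcal/mol at M06-2X/def2-TZVP and 21.5 kcal/mol at ωB97M-V/def2-TZVP. Set against the level of the geometries, in electronic energy in the gas phase, the change from B3LYP-D3(BJ)/def2-SVP to B3LYP/6-31G(d)//B3LYP-D3(BJ)/def2-SVP lowers the barrier, counted from the complex of the two partners, by 5.5 kcal/mol. With the same reference, in electronic energy in the gas phase, the change from B3LYP-D3(BJ)/def2-SVP to M06-2X/6-31G(d)//B3LYP-D3(BJ)/def2-SVP raises the barrier, counted from the complex of the two partners, by 11.5 kcal/mol. Again from that reference, in electronic energy in the gas phase, the change from B3LYP-D3(BJ)/def2-SVP to M06-2X/def2-TZVP//B3LYP-D3(BJ)/def2-SVP raises the barrier, counted from the complex of the two partners, by 9.6 kcal/mol.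

Where does the step lead? The step ends with a reaction energy of -34.6 kcal/mol in electronic energy between the minima at the two ends of the path at B3LYP-D3(BJ)/def2-SVP in the gas phase. The same step shows a reaction energy of -37.1 kcal/mol in electronic energy between the minima at the two ends of the path at ωB97M-V/def2-TZVP//B3LYP-D3(BJ)/def2-SVP in the gas phase. The blind forecast of -52.0 kcal/mol for the reaction energy in electronic energy between the minima at the two ends of the path at ωB97M-V/def2-TZVP//B3LYP-D3(BJ)/def2-SVP in the gas phase came out 14.9 kcal/mol too low.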